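The bonds to be made and broken can be read off the drawn reaction, `Clc1cccc([C:7]#[CH:9])c1.C[S:4][OH:5]>>C[S@:4]([C:7](c1cccc(Cl)c1)=[CH2:9])=[O:5]`. C9-H5 forms, C7-S4 forms, and O5-H5 breaks. In the partner `[CH:9]#[C:7]c1cccc(Cl)c1`, C7 carries the chlorinated benzene ring and C9 is the terminal carbon of the triple bond. In the partner `C[S:4][OH:5]`, S4 bears a methyl group and O5, and O5 bears H5. On the right, S4 carries the methyl group, O5 and C7, while C9 is a methylene end that holds the former H5. C9-C7 is drawn triple on the left and double on the right, and S4-O5 goes from single to double.

The step drawn here, read from left to right, is a syn addition of a sulfenic acid to an alkyne over five centres, giving the vinyl sulfoxide.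

How high is the saddle point of this step, and what does "the barrier" mean when one saddle point can be quoted as several numbers? Which kind of energy is being counted, and from which zero? These questions can be taken one at a time.

The count starts from the bare energy of the structures. The level is ωB97M-V/def2-TZVP//B3LYP-D3(BJ)/def2-SVP in the gas phase, the energies are given in electronic energy and a barrier is counted from the separated molecules, unless something else is named. For this step the calculation finds a barrier that comes to 12.3 kcal/mol in electronic energy above the separated molecules at ωB97M-V/def2-TZVP//B3LYP-D3(BJ)/def2-SVP in the gas phase.

What happens once the vibrations enter through their zero-point energy? The computed step then has a barrier that comes to 10.6 kcal/mol in electronic energy with zero-point energy above the separated molecules at ωB97M-V/def2-TZVP//B3LYP-D3(BJ)/def2-SVP in the gas phase.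

Enthalpy is the next kind of energy to try. Here the calculation arrives at a barrier that comes to 10.1 kcal/mol in enthalpy above the separated molecules at ωB97M-V/def2-TZVP//B3LYP-D3(BJ)/def2-SVP in the gas phase.

The next kind of barrier is the quantity that enters a rate through transition state theory, taken between the saddle point and the starting state at a stated temperature and standard state. What value does it take for this step? The computed step shows a barrier that comes to 22.4 kcal/mol in free energy (harmonic, 1 atm) above the separated molecules at ωB97M-V/def2-TZVP//B3LYP-D3(BJ)/def2-SVP in the gas phase.

What does the treatment of the low modes do? With the other treatment in place, the calculation yields a barrier that comes to 23.5 kcal/mol in free energy (low modes after Grimme, 1 atm) above the separated molecules at ωB97M-V/def2-TZVP//B3LYP-D3(BJ)/def2-SVP in the gas phase.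

The standard state is still open. With the other standard state, the harmonic count stands at a barrier that comes to 20.5 kcal/mol in free energy (harmonic, 1 M) above the separated molecules at ωB97M-V/def2-TZVP//B3LYP-D3(BJ)/def2-SVP in the gas phase. The matching count with the treated low modes stands at a barrier that comes to 21.6 kcal/mol in free energy (low modes after Grimme, 1 M) above the separated molecules at ωB97M-V/def2-TZVP//B3LYP-D3(BJ)/def2-SVP in the gas phase.

Up to here every count has started from the separated molecules. The two partners can also form a complex, and that minimum at the reactant end of the path is a zero of its own. How high is the saddle point from there? Counted that way, the calculation has a barrier that comes to 19.1 kcal/mol in electronic energy above the complex of the two partners at ωB97M-V/def2-TZVP//B3LYP-D3(BJ)/def2-SVP in the gas phase. The same saddle point also stands at a barrier that comes to 18.2 kcal/mol in free energy (harmonic, 1 atm) above the complex of the two partners at ωB97M-V/def2-TZVP//B3LYP-D3(BJ)/def2-SVP in the gas phase.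

How far apart do the two zeros lie?

Counted from the complex of the two partners the barrier in electronic energy at B3LYP-D3(BJ)/def2-SVP in the gas phase is 9.1 kcal/mol higher than counted from the separated molecules. One caution: in a basis of this size each partner borrows the other's basis functions once the two are close, which lowers the complex and the transition state by a few kcal/mol against the separated molecules (basis-set superposition).

What remains is where the step leads, from the complex at one end of the path to `C=C(c1cccc(Cl)c1)[S@@](C)=O` at the other.

The reaction ends with a reaction energy that comes to -24.8 kcal/mol in electronic energy between the minima at the two ends of the path at ωB97M-V/def2-TZVP//B3LYP-D3(BJ)/def2-SVP in the gas phase.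

The same path shows a reaction energy that comes to -17.8 kcal/mol in electronic energy between the minima at the two ends of the path at B3LYP-D3(BJ)/def2-SVP in the gas phase.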